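In `CC[C:6](C)=[N+:4]=[N-:3].COC[C:5]#[CH:9]>>CC[C@@:6]1(C)[N:4]=[N:3][CH:9]=[C:5]1COC` two bonds have to be made, C6-C5 and N3-C9, and none has to be broken outright: every bonded pair of atoms on the left stays bonded on the right. The step drawn here, read from left to right, is a 1,3-dipolar cycloaddition of a diazo compound to an alkyne. In the diazo compound, the carbon C6 bears a methyl group and an ethyl group and is drawn doubly bonded to N4. N4 carries a formal positive charge, and the terminal nitrogen N3, doubly bonded to N4, carries a formal negative charge. The alkyne is methyl propargyl ether. Its triple bond joins C5 and C9: C9 is the terminal carbon and bears one hydrogen, while C5 bears a methoxymethyl group, a methylene linked through oxygen to a methyl group. The new bonds join the two molecules end to end: C6 of the diazo compound bonds to C5, the substituted alkyne carbon, and N3 bonds to C9, the carbon that bears hydrogen. C6-N4 drops to a single bond, and C5-C9, a triple bond in the alkyne, drops to a double bond. N4-N3 is drawn as a double bond on both sides of the arrow. At the saddle point the reacting atoms C6, N4, N3, C9 and C5 form a ring of five atoms. New in the product is a five-membered ring with two adjacent nitrogens, and the formal charges are gone. C6 is now a stereocentre, drawn with one configuration, and bears methyl, ethyl, N4 and C5; C5 retains the methoxymethyl group, and C9 retains its hydrogen and now bears N3. Barriers from the separated molecules, in electronic energy, in the gas phase, on geometries optimised at B3LYP-D3(BJ)/def2-SVP. -1.7 kcal/mol: by so much this step's barrier moves from M06-2X/def2-TZVP, 12.8 kcal/mol, to ωB97M-V/def2-TZVP, 11.1 kcal/mol. Of its class 226 steps are computed alike: for them that move has a median of -1.9 kcal/mol, and eight of ten lie between -2.4 kcal/mol and -1.4 kcal/mol: this step lies inside that span. The barrier at M06-2X/def2-TZVP with the class's median added came within 0.5 kcal/mol of the barrier at ωB97M-V/def2-TZVP in eight of ten or more of these steps: allow for as much on a next step of the class. For this step the sum is 10.9 kcal/mol and the barrier at ωB97M-V/def2-TZVP 11.1 kcal/mol: 0.2 kcal/mol apart, within the allowance.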